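In `C[CH:9]=[N+:3]=[N-:7].Fc1c(F)c(F)c(C[C:1]#[CH:2])c(F)c1F>>C[C@H:9]1[N:3]=[N:7][CH:2]=[C:1]1Cc1c(F)c(F)c(F)c(F)c1F`, a methyl group and a hydrogen sit on the diazo carbon C9, which is bonded to N3, the middle nitrogen, with N7 at the end of the chain. On the other partner, the terminal alkyne carbon C2 bears a hydrogen, and C1 bears a methylene group linked to a pentafluorophenyl ring. The new bonds are C9-C1 and N7-C2, so the methyl-bearing carbon ends up bonded to the substituted alkyne carbon, and the drawn product holds a five-membered ring. C9-N3 drops to a single bond, and C1-C2 drops from a triple to a double bond. The step drawn here, read from left to right, is a 1,3-dipolar cycloaddition of a diazo compound to an alkyne.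

The forecaster reasoned that the methyl group on C9 and the benzyl group on C1 would meet at the same new bond. It expected that orientation to have a barrier above that of the other regioisomer. The forecaster thought that the methylene would insulate the alkyne from the pentafluorophenyl ring, so only a slight inductive pull should reach it. The forecaster argued that two strong new bonds would replace two pi bonds, so the reaction should release a great deal of energy. It expected the conjugated new ring to add to that gain, and it expected less stabilisation than an aromatic product would have.

How high is the climb? Unless the sentence names something else, read every energy as electronic energy at ωB97M-V/def2-TZVP on geometries from B3LYP-D3(BJ)/def2-SVP in the gas phase and every barrier as measured from the separated molecules. The calculation arrives at a barrier of 14.2 kcal/mol at ωB97M-V/def2-TZVP//B3LYP-D3(BJ)/def2-SVP in the gas phase, in electronic energy, above the separated molecules. The blind forecast of 19.0 kcal/mol for the barrier in electronic energy above the separated molecules at ωB97M-V/def2-TZVP//B3LYP-D3(BJ)/def2-SVP in the gas phase lies 4.8 kcal/mol over the calculated value.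

Zero-point energy is the vibrational energy that a molecule keeps even at absolute zero. With this term the climb comes out as a barrier of 15.2 kcal/mol at ωB97M-V/def2-TZVP//B3LYP-D3(BJ)/def2-SVP in the gas phase, in electronic energy with zero-point energy, above the separated molecules. The next kind of energy brings a barrier of 14.7 kcal/mol at ωB97M-V/def2-TZVP//B3LYP-D3(BJ)/def2-SVP in the gas phase, in enthalpy, above the separated molecules. Then comes a barrier of 27.6 kcal/mol at ωB97M-V/def2-TZVP//B3LYP-D3(BJ)/def2-SVP in the gas phase, in free energy (harmonic, 1 atm), above the separated molecules. Seen from the geometry's own level, the barrier, counted from the separated molecules, rises by 13.4 kcal/mol when free energy (harmonic, 1 atm) takes the place of electronic energy at B3LYP-D3(BJ)/def2-SVP in the gas phase. The treatment of the low modes brings a barrier of 28.5 kcal/mol at ωB97M-V/def2-TZVP//B3LYP-D3(BJ)/def2-SVP in the gas phase, in free energy (low modes after Grimme, 1 atm), above the separated molecules. The change of standard state gives a barrier of 25.7 kcal/mol at ωB97M-V/def2-TZVP//B3LYP-D3(BJ)/def2-SVP in the gas phase, in free energy (harmonic, 1 M), above the separated molecules and a barrier of 26.6 kcal/mol at ωB97M-V/def2-TZVP//B3LYP-D3(BJ)/def2-SVP in the gas phase, in free energy (low modes after Grimme, 1 M), above the separated molecules.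

The same structures can also be evaluated anew. Keeping the structures of the saddle point and of the minima on both sides as B3LYP-D3(BJ)/def2-SVP gave them, the barrier in electronic energy above the separated molecules in the gas phase is 11.1 kcal/mol at B3LYP-D3(BJ)/def2-SVP, 10.4 kcal/mol at PBE0-D3(BJ)/def2-SVP, 11.9 kcal/mol at PBE0-D3(BJ)/def2-TZVP, 16.1 kcal/mol at ωB97X-D/def2-TZVP and 14.2 kcal/mol at ωB97M-V/def2-TZVP. Taken one at a time, the shifts start with the first alternative: in electronic energy in the gas phase, the change from B3LYP-D3(BJ)/def2-SVP to PBE0-D3(BJ)/def2-SVP//B3LYP-D3(BJ)/def2-SVP moves the barrier, counted from the separated molecules, by 0.7 kcal/mol: the two values count as about the same. In electronic energy in the gas phase, the change from B3LYP-D3(BJ)/def2-SVP to PBE0-D3(BJ)/def2-TZVP//B3LYP-D3(BJ)/def2-SVP moves the barrier, counted from the separated molecules, by 0.8 kcal/mol: the two values count as about the same. In electronic energy in the gas phase, the change from B3LYP-D3(BJ)/def2-SVP to ωB97X-D/def2-TZVP//B3LYP-D3(BJ)/def2-SVP raises the barrier, counted from the separated molecules, by 5.0 kcal/mol.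

The saddle point leads on to the ring. The path carries a -52.4 kcal/mol reaction energy at B3LYP-D3(BJ)/def2-SVP in the gas phase, in electronic energy, between the minima at the two ends of the path. It also carries a -56.6 kcal/mol reaction energy at ωB97M-V/def2-TZVP//B3LYP-D3(BJ)/def2-SVP in the gas phase, in electronic energy, between the minima at the two ends of the path. The step has a -59.9 kcal/mol reaction energy at ωB97M-V/def2-TZVP//B3LYP-D3(BJ)/def2-SVP in the gas phase, in electronic energy, between the separate, relaxed molecules of the two sides. The blind forecast of -41.0 kcal/mol for the reaction energy in electronic energy between the separate, relaxed molecules of the two sides at ωB97M-V/def2-TZVP//B3LYP-D3(BJ)/def2-SVP in the gas phase lies 18.9 kcal/mol over the calculated value.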